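Notes on `[CH:3]#[N+:6][CH2-:5].COC(OC)[C:2]1=[CH:1]CCC1>>COC(OC)[C@:2]12CCC[C@H:1]1[CH:3]=[N:6][CH2:5]2`: the bonds to make are C3-C1 and C5-C2, and no bond breaks outright. C1-C2 drops to a single bond. As drawn, from left to right, this step is a 1,3-dipolar cycloaddition of a nitrile ylide to an alkene. The ylide `[CH:3]#[N+:6][CH2-:5]` is a three-atom chain: C3 carries one hydrogen and a triple bond to N6, N6 carries the formal plus charge, and C5 is a methylene end with the formal minus charge. The alkene `COC(OC)[C:2]1=[CH:1]CCC1` is a cyclopentene with its double bond between C1 and C2. C1 bears one hydrogen, and C2 bears a dimethoxymethyl group, two methoxy groups on one carbon, as the ring's only substituent. The product `COC(OC)[C@:2]12CCC[C@H:1]1[CH:3]=[N:6][CH2:5]2` is neutral, with a new five-membered ring of C1, C2, C5, N6 and C3 fused to the carbocycle along C1-C2. C2 is now a quaternary carbon holding the dimethoxymethyl group, C1 a ring-fusion methine, and C3 an imine carbon with its double bond to N6. The geometries come from B3LYP-D3(BJ)/def2-SVP; the barriers, electronic energies in the gas phase, count from the separated molecules. The barrier of this step: 16.2 kcal/mol at B3LYP/def2-SVP; 7.0 kcal/mol at B3LYP-D3(BJ)/def2-SVP; the move, -9.2 kcal/mol. The median move among 250 steps of its class computed alike is -7.2 kcal/mol; between -8.7 kcal/mol and -6.1 kcal/mol fall eight of ten moves: this step lies under the lower end of that span. Take the barrier at B3LYP/def2-SVP of a next step computed alike and add the median of its class; the barrier at B3LYP-D3(BJ)/def2-SVP should lie within 1.5 kcal/mol of that: it held in eight of ten or more of these steps. With nothing added this step's barriers at B3LYP/def2-SVP and at B3LYP-D3(BJ)/def2-SVP lie 9.2 kcal/mol apart; the sum comes to 9.0 kcal/mol with the median, 2.0 kcal/mol away: outside the allowance. This step belongs to the 250 steps counted.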